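A sulfonyl group, a methyl ester group and an acetoxymethyl group stand on or next to the reacting atoms in `COC(=O)[C:2]1=[C:5](COC(C)=O)[CH2:6][S:9](=O)(=O)[CH2:4]1>>COC(=O)[C:2]([C:5](COC(C)=O)=[CH2:6])=[CH2:4].O=[S:9]=O`. The step drawn here, read from left to right, is a cheletropic loss of sulfur dioxide from a 3-sulfolene to a diene. The reactant is a five-membered ring built from S9, C4, C2, C5 and C6, with a drawn double bond between C2 and C5. S9 is the sulfonyl sulfur: it carries two oxygen atoms, each by a double bond, and its two remaining bonds join it to the methylene carbons C4 and C6. C2 bears the methyl ester group through the ester's carbonyl carbon, and its neighbour C5 bears the acetoxymethyl group through that group's methylene carbon. Two bonds break, C6-S9 and C4-S9, and S9 leaves with both of its oxygen atoms as sulfur dioxide. C6-C5 rises to a double bond, C2-C4 rises to a double bond, and C5-C2 drops to a single bond. The organic product is an open-chain diene whose terminal carbons are the methylene ends C4 and C6 and whose inner carbons are C2 and C5. In this diene the ester carbonyl group is bonded to an inner carbon, C2, and the acetate oxygen is bonded to the methylene carbon on the other inner carbon, C5. The level is B3LYP-D3(BJ)/def2-SVP throughout, and the kind of energy is electronic; barriers are heights above the reactant at its lowest located minimum; a solvent model enters by single points alone, on the geometries optimised in the gas phase. This step has a barrier of 19.5 kcal/mol in the gas phase and one of 20.5 kcal/mol in a conductor-like polarizable continuum model of toluene, a shift of +1.0 kcal/mol with the change of medium. Taking the 494 counted steps of the class together, a median shift of +0.7 kcal/mol is found, and a span of +0.1 kcal/mol to +1.2 kcal/mol for eight of ten; this step, itself counted, lies within that span. With a further step of the class in view, the barrier in the conductor-like model of toluene is estimated as the one in the gas phase plus 0.7 kcal/mol; that estimate has a margin of 0.6 kcal/mol, the farthest that the span runs from its median; the margin is on the shift alone, not on how true the continuum model is; more than half of the median shift is margin here (0.6 kcal/mol of 0.7 kcal/mol): the direction carries to a further step, the size much less so. This step's barrier by the rule is 19.5 kcal/mol plus 0.7 kcal/mol, which is 20.2 kcal/mol; the calculation in the conductor-like model of toluene gives 20.5 kcal/mol, and that leaves 0.3 kcal/mol, inside the margin; with nothing added the gap would be 1.0 kcal/mol. This step's gas-phase barrier is better taken from ωB97M-V/def2-TZVP, which on the same geometries gives 33.4 kcal/mol.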